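Two bonds have to be made in `CC(=O)[C:9]#[N+:5][O-:7].C[C:6](C(F)(F)F)=[O:4]>>CC(=O)[C:9]1=[N:5][O:7][C@@:6](C)(C(F)(F)F)[O:4]1`: C9-O4 and O7-C6. No bond breaks outright. C9-N5 goes from triple to double as drawn, and O4-C6 drops to a single bond. The product holds C9, N5, O7, C6 and O4 in a ring of five atoms. The acetyl group stays on C9. The methyl and trifluoromethyl groups stay on C6.

The step drawn here, read from left to right, is a 1,3-dipolar cycloaddition of a nitrile oxide to a carbonyl group.

Now I fix the geometry. The saddle point and the minima on both sides are optimised at B3LYP-D3(BJ)/def2-SVP, in the gas phase. At the saddle point, the reacting atoms form a ring of five atoms. Every other level is a single point on those geometries. I have two questions. How high is the barrier at each level? And what is the reaction energy at each level?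

I settle the convention: unless something else is named, an energy here is an electronic energy at B3LYP-D3(BJ)/def2-SVP in the gas phase, and a barrier is counted from the separated molecules. The calculation gives a barrier of 6.2 kcal/mol in electronic energy above the separated molecules at B3LYP-D3(BJ)/def2-SVP in the gas phase. For the whole step I get a reaction energy of -35.0 kcal/mol in electronic energy between the separate, relaxed molecules of the two sides at B3LYP-D3(BJ)/def2-SVP in the gas phase. That is my starting point.

Now the single points begin. The first yields a barrier of 7.5 kcal/mol in electronic energy above the separated molecules at M06-2X/6-31G(d)//B3LYP-D3(BJ)/def2-SVP in the gas phase. The whole step comes out at a reaction energy of -48.3 kcal/mol in electronic energy between the separate, relaxed molecules of the two sides at M06-2X/6-31G(d)//B3LYP-D3(BJ)/def2-SVP in the gas phase. As for the shift, in electronic energy in the gas phase, the change from B3LYP-D3(BJ)/def2-SVP to M06-2X/6-31G(d)//B3LYP-D3(BJ)/def2-SVP raises the barrier, counted from the separated molecules, by 1.3 kcal/mol.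

I keep going. Here I find a barrier of 12.1 kcal/mol in electronic energy above the separated molecules at M06-2X/def2-TZVP//B3LYP-D3(BJ)/def2-SVP in the gas phase. The whole step stands at a reaction energy of -41.3 kcal/mol in electronic energy between the separate, relaxed molecules of the two sides at M06-2X/def2-TZVP//B3LYP-D3(BJ)/def2-SVP in the gas phase. I note the shift: in electronic energy in the gas phase, the change from B3LYP-D3(BJ)/def2-SVP to M06-2X/def2-TZVP//B3LYP-D3(BJ)/def2-SVP raises the barrier, counted from the separated molecules, by 5.9 kcal/mol.

I turn to the next name. This single point yields a barrier of 9.5 kcal/mol in electronic energy above the separated molecules at ωB97X-D/def2-SVP//B3LYP-D3(BJ)/def2-SVP in the gas phase. For the whole step it yields a reaction energy of -40.4 kcal/mol in electronic energy between the separate, relaxed molecules of the two sides at ωB97X-D/def2-SVP//B3LYP-D3(BJ)/def2-SVP in the gas phase. On the shift, in electronic energy in the gas phase, the change from B3LYP-D3(BJ)/def2-SVP to ωB97X-D/def2-SVP//B3LYP-D3(BJ)/def2-SVP raises the barrier, counted from the separated molecules, by 3.3 kcal/mol.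

I go on and get a barrier of 12.0 kcal/mol in electronic energy above the separated molecules at ωB97X-D/6-311+G(d,p)//B3LYP-D3(BJ)/def2-SVP in the gas phase. Beside it stands a reaction energy of -36.3 kcal/mol in electronic energy between the separate, relaxed molecules of the two sides at ωB97X-D/6-311+G(d,p)//B3LYP-D3(BJ)/def2-SVP in the gas phase. Once more the shift: in electronic energy in the gas phase, the change from B3LYP-D3(BJ)/def2-SVP to ωB97X-D/6-311+G(d,p)//B3LYP-D3(BJ)/def2-SVP raises the barrier, counted from the separated molecules, by 5.8 kcal/mol.

One single point remains. It yields a barrier of 8.8 kcal/mol in electronic energy above the separated molecules at ωB97M-V/def2-TZVP//B3LYP-D3(BJ)/def2-SVP in the gas phase. The whole step comes to a reaction energy of -42.9 kcal/mol in electronic energy between the separate, relaxed molecules of the two sides at ωB97M-V/def2-TZVP//B3LYP-D3(BJ)/def2-SVP in the gas phase. I close with its shift: in electronic energy in the gas phase, the change from B3LYP-D3(BJ)/def2-SVP to ωB97M-V/def2-TZVP//B3LYP-D3(BJ)/def2-SVP raises the barrier, counted from the separated molecules, by 2.6 kcal/mol.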